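The step is drawn as `O=C1CC[N+:7](=[CH2:5])[N-:4]1.CCOC[C:8]#[CH:6]>>CCOC[C:8]1=[CH:6][N:4]2C(=O)CC[N:7]2[CH2:5]1`. The left-hand molecule is a five-membered ring with two adjacent nitrogen atoms and a carbonyl group. In it, N7 carries the formal positive charge and a double bond to the methylene end C5, and N4 carries the formal negative charge and is bonded to the carbonyl carbon. The alkyne has a bare terminal carbon, C6, and an internal carbon, C8, and C8 bears the ethoxymethyl group. The step drawn here, read from left to right, is a 1,3-dipolar cycloaddition of an azomethine imine to an alkyne. The new bonds C5-C8 and N4-C6 form, C5-N7 drops to a single bond, and a double bond remains between C8 and C6 in the product. A second five-membered ring closes, so the product holds two such rings that share the nitrogen-nitrogen bond.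

The forecaster reasoned that the terminal alkyne offered no strong acceptor, so that the frontier-orbital gap would be relatively wide. The forecaster judged the height of the barrier from that gap. For the reaction energy, the forecaster reasoned that two pi bonds would be traded for two new sigma bonds. The forecaster argued that the charge separation of the dipole would be quenched, and it assumed that the ring double bond would stay in conjugation with N4. The reaction energy should be negative on all these counts.

For all that comes now, unless the sentence names something else, read every energy as electronic energy at ωB97M-V/def2-TZVP on geometries from B3LYP-D3(BJ)/def2-SVP in the gas phase and every barrier as measured from the separated molecules. The addition of the alkyne to the dipole faces a barrier of 8.2 kcal/mol above the separated molecules, in electronic energy at ωB97M-V/def2-TZVP//B3LYP-D3(BJ)/def2-SVP in the gas phase. As to the climb, the blind forecast of 21.0 kcal/mol for the barrier in electronic energy above the separated molecules at ωB97M-V/def2-TZVP//B3LYP-D3(BJ)/def2-SVP in the gas phase lies 12.8 kcal/mol over the calculated value. Zero-point energy is the vibrational energy that a molecule keeps even in its lowest vibrational state. Next in line stands a barrier of 9.5 kcal/mol above the separated molecules, in electronic energy with zero-point energy at ωB97M-V/def2-TZVP//B3LYP-D3(BJ)/def2-SVP in the gas phase. One term further, the calculation has a barrier of 9.0 kcal/mol above the separated molecules, in enthalpy at ωB97M-V/def2-TZVP//B3LYP-D3(BJ)/def2-SVP in the gas phase. The turn to free energy gives a barrier of 22.5 kcal/mol above the separated molecules, in free energy (harmonic, 1 atm) at ωB97M-V/def2-TZVP//B3LYP-D3(BJ)/def2-SVP in the gas phase. A different treatment of the low modes gives a barrier of 23.1 kcal/mol above the separated molecules, in free energy (low modes after Grimme, 1 atm) at ωB97M-V/def2-TZVP//B3LYP-D3(BJ)/def2-SVP in the gas phase. The standard state is the last variable: the harmonic treatment has a barrier of 20.6 kcal/mol above the separated molecules, in free energy (harmonic, 1 M) at ωB97M-V/def2-TZVP//B3LYP-D3(BJ)/def2-SVP in the gas phase, and the other treatment has a barrier of 21.2 kcal/mol above the separated molecules, in free energy (low modes after Grimme, 1 M) at ωB97M-V/def2-TZVP//B3LYP-D3(BJ)/def2-SVP in the gas phase.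

A second starting point for the count is the complex that the two partners form. The same saddle point then shows a barrier of 16.7 kcal/mol above the complex of the two partners, in electronic energy at ωB97M-V/def2-TZVP//B3LYP-D3(BJ)/def2-SVP in the gas phase. Counted the same way, the calculation has a barrier of 18.2 kcal/mol above the complex of the two partners, in free energy (low modes after Grimme, 1 M) at ωB97M-V/def2-TZVP//B3LYP-D3(BJ)/def2-SVP in the gas phase. Counted from the complex of the two partners the barrier in electronic energy at B3LYP-D3(BJ)/def2-SVP in the gas phase is 10.9 kcal/mol higher than counted from the separated molecules. The depth of the complex is no sharp number here: in a double-zeta basis close partners borrow each other's basis functions, and that lowers both the complex and the transition state by a few kcal/mol against the separated molecules.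

The step has a reaction energy that comes to -60.6 kcal/mol between the separate, relaxed molecules of the two sides, in electronic energy at ωB97M-V/def2-TZVP//B3LYP-D3(BJ)/def2-SVP in the gas phase. The path has a reaction energy that comes to -52.1 kcal/mol between the minima at the two ends of the path, in electronic energy at ωB97M-V/def2-TZVP//B3LYP-D3(BJ)/def2-SVP in the gas phase. The blind forecast of -46.0 kcal/mol for the reaction energy in electronic energy between the separate, relaxed molecules of the two sides at ωB97M-V/def2-TZVP//B3LYP-D3(BJ)/def2-SVP in the gas phase lies 14.6 kcal/mol over the calculated value.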